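Put yourself where the forecaster stood. It could see the two structures, the bonds that change, the level and the medium; it could see no number from the calculation, neither an energy nor a distance. You see the same thing now, the reaction as drawn: `C/[N:3]=[N+:7](\C)[N-:8]c1ccccc1F.C[C:1]#[CH:6]>>C[N:3]1[N:7](C)[N:8](c2ccccc2F)[CH:6]=[C:1]1C`. As drawn, from left to right, this step is a 1,3-dipolar cycloaddition of an azimine to an alkyne. Partner A is `C/[N:3]=[N+:7](\C)[N-:8]c1ccccc1F`, which bears N3, N7 and N8, and partner B is `[CH:6]#[C:1]C`, which bears C1 and C6.

Read the labels with care. N3 carries a methyl group and a double bond to N7. N7 carries another methyl group and the formal positive charge. N8 carries the formal negative charge and the fluorophenyl ring. In partner B, C1 bears the methyl group and C6 bears a hydrogen, and a triple bond joins them. What has to happen? Two bonds form, N3-C1 and N8-C6. N3-N7 drops to a single bond, C1-C6 drops to a double bond, and the product is a ring of five atoms.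

What did the forecaster make of this? The forecaster reasoned that the negative charge should make N8 the more nucleophilic end of partner A. N3 was expected to be the less nucleophilic end. The forecaster thought that the methyl group on C1 should make that carbon harder to reach and a little less electrophilic. It expected the fluorophenyl ring to leave the approach of N8 to C6 open. From all this it concluded that N8-C6 should be clearly shorter than N3-C1 at the transition state.

And the height of the barrier? The forecaster judged that partner B should be a modest dipolarophile and that partner A should be a dipole of moderate reactivity. It expected a barrier neither very low nor very high. How far along should the transition state be? The forecaster argued that ring formation should be strongly exothermic, and that this should push the transition state toward the reactant side. It expected an early transition state with long forming bonds.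

Now you leave the forecast and open the calculation. For all that comes next, the level is ωB97M-V/def2-TZVP//B3LYP-D3(BJ)/def2-SVP in the gas phase and the energies are given in electronic energy, unless something else is named; a barrier is counted from the separated molecules. On its shape, the path has a single stage, and the saddle point on it has a single imaginary frequency of 435i cm-1. How high is the climb? The calculation gives a barrier of 16.5 kcal/mol in electronic energy above the separated molecules at ωB97M-V/def2-TZVP//B3LYP-D3(BJ)/def2-SVP in the gas phase. The blind forecast of 18.0 kcal/mol for the barrier in electronic energy above the separated molecules at ωB97M-V/def2-TZVP//B3LYP-D3(BJ)/def2-SVP in the gas phase came out 1.5 kcal/mol too high, which counts as a hit. Over the whole step, the calculation has a reaction energy of -57.2 kcal/mol in electronic energy between the separate, relaxed molecules of the two sides at ωB97M-V/def2-TZVP//B3LYP-D3(BJ)/def2-SVP in the gas phase.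

Where do the frontier orbitals of the partners lie? Partner A has the HOMO of partner A at -5.5 eV at B3LYP-D3(BJ)/def2-SVP and the LUMO of partner A at -1.5 eV at B3LYP-D3(BJ)/def2-SVP. Partner B has the HOMO of partner B at -7.3 eV at B3LYP-D3(BJ)/def2-SVP and the LUMO of partner B at 1.3 eV at B3LYP-D3(BJ)/def2-SVP. The gap from the HOMO of partner A to the LUMO of partner B at B3LYP-D3(BJ)/def2-SVP, 6.7 eV, is larger than the gap from the HOMO of partner B to the LUMO of partner A at B3LYP-D3(BJ)/def2-SVP, 5.8 eV.

Back to the geometry of the saddle point, and to the two new bonds. For the bond on the methyl-bearing carbon, the optimised structure has N3-C1 measuring 2.12 Å at the transition state. The forecast of 2.35 Å for N3-C1 came out 0.23 Å too long. For the bond on the terminal carbon, you find N8-C6 measuring 2.16 Å. The forecast of 2.15 Å for N8-C6 came out 0.01 Å too short, which counts as a hit. Side by side, N3-C1 at the transition state, 2.12 Å, is shorter than N8-C6, 2.16 Å. The path ends in the ring with N3-C1 measuring 1.41 Å at the product end of the path and N8-C6 measuring 1.45 Å.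

How far have the bonds come by the saddle point? For that question, by bond order is meant the Wiberg bond order in the IAO basis, by charge the IAO charge, at B3LYP-D3(BJ)/def2-SVP. The two forming bonds show an N3-C1 bond order of 0.36 at the transition state and an N8-C6 bond order of 0.33. The bonds inside the partners show an N3-N7 bond order of 1.28, a C1-C6 bond order of 2.45 and an N7-N8 bond order of 1.26. In terms of progress, N3-C1 has covered 33% of the way to its product bond order, and N8-C6 has covered 32% of the way to its product bond order. N3-C1 and N8-C6 are about equally far along at the transition state, with a synchronicity of 0.99 at the transition state. The two forming bonds have made 33% of their change in bond order on average at the transition state. The blind forecast that the transition state would be early holds: the transition state is early.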